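What barrier and what reaction energy does the step `CC[N:1](/[CH:5]=[N:4]/c1ccc(Cl)cc1)[C:8](C)=O>>CC/[N:1]=[CH:5]/[N:4](c1ccc(Cl)cc1)[C:8](C)=O` have at each of three levels of theory?

The bond C8-N4 has to be made and the bond C8-N1 has to be broken. The acyl carbon C8 leaves N1, which keeps its ethyl group, and becomes attached to N4, which keeps its chlorophenyl ring. C5 stands between the two nitrogens in both drawings and carries its hydrogen on both sides. In the same step N1-C5 rises to a double bond and C5-N4 drops to a single bond. As drawn, from left to right, this step is a 1,3-shift of an acyl group between the two nitrogens of an amidine.

The saddle point of this step and the minima on both sides were optimised at B3LYP-D3(BJ)/def2-SVP, and the other two levels are single points on those structures. How high is the barrier at the level of the optimisation? What do the two single points give for it? How far does each of them stand from the first value?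

Unless the sentence names something else, read every energy as electronic energy at B3LYP-D3(BJ)/def2-SVP in the gas phase and every barrier as measured from the reactant at its lowest located minimum.

The calculation assigns the step a 39.3 kcal/mol barrier at B3LYP-D3(BJ)/def2-SVP in the gas phase, in electronic energy, above the reactant at its lowest located minimum. With the basis set kept and another functional in its place, the step has a 40.1 kcal/mol barrier at ωB97X-D/def2-SVP//B3LYP-D3(BJ)/def2-SVP in the gas phase, in electronic energy, above the reactant at its lowest located minimum. The remaining single point, with a different functional and a different basis set, yields a 41.2 kcal/mol barrier at ωB97M-V/def2-TZVP//B3LYP-D3(BJ)/def2-SVP in the gas phase, in electronic energy, above the reactant at its lowest located minimum.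

What separates the two ends of the step? The optimisation's level returns a reaction energy of 6.0 kcal/mol at B3LYP-D3(BJ)/def2-SVP in the gas phase, in electronic energy, between the reactant and the product, each at its lowest located minimum. In the same order of levels, next comes a reaction energy of 5.3 kcal/mol at ωB97X-D/def2-SVP//B3LYP-D3(BJ)/def2-SVP in the gas phase, in electronic energy, between the reactant and the product, each at its lowest located minimum, and then a reaction energy of 4.7 kcal/mol at ωB97M-V/def2-TZVP//B3LYP-D3(BJ)/def2-SVP in the gas phase, in electronic energy, between the reactant and the product, each at its lowest located minimum.

Now the shifts of the barrier, in that order again. For the single point that shares its basis set with the optimisation, in electronic energy in the gas phase, the change from B3LYP-D3(BJ)/def2-SVP to ωB97X-D/def2-SVP//B3LYP-D3(BJ)/def2-SVP moves the barrier, counted from the reactant at its lowest located minimum, by 0.8 kcal/mol: the two values count as about the same. For the remaining single point, in electronic energy in the gas phase, the change from B3LYP-D3(BJ)/def2-SVP to ωB97M-V/def2-TZVP//B3LYP-D3(BJ)/def2-SVP raises the barrier, counted from the reactant at its lowest located minimum, by 1.9 kcal/mol.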